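On my page the step reads `COC(=O)[c:1]1o[cH:5][cH:6][cH:3]1.COC(OC)[CH:7]=[O:2]>>COC(=O)[C@:1]12O[C@H:5]([CH:6]=[CH:3]1)[O:2][C@@H:7]2C(OC)OC`. The ester group sits directly on C1, one of the two ring carbons beside the furan oxygen. C5, the carbon on the other side of that oxygen, carries a hydrogen, and so do C3 and C6, the two ring carbons between them. In the aldehyde, C7 is double-bonded to O2 and carries a hydrogen and the dimethoxymethyl group. The step drawn here, read from left to right, is a hetero-Diels-Alder reaction of a diene with a heterodienophile.

Two bonds form, C1-C7 and C5-O2. C7-O2 drops to a single bond, C1-C3 and C6-C5 drop to single bonds, and C3-C6 rises to a double bond. The furan oxygen stays bonded to C1 and C5 and ends up as a bridge. The ester group and the dimethoxymethyl group finish on neighbouring carbons, C1 and C7. The saddle point is endo, and the reacting atoms form a ring of six atoms there.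

As someone who makes molecules, I want two numbers. What does it cost to reach that saddle point, and where does the product stand against the two starting molecules? And how far do those numbers differ from one level to another?

The saddle point and the minima on both sides were optimised at B3LYP-D3(BJ)/def2-SVP, and every other level here is a single point on those geometries. Here the level is B3LYP-D3(BJ)/def2-SVP in the gas phase, energies are told in electronic energy and a barrier is measured from the separated molecules, save where something else is named. The calculation gives a barrier of 20.0 kcal/mol in electronic energy above the separated molecules at B3LYP-D3(BJ)/def2-SVP in the gas phase. For the whole step it finds a reaction energy of 5.3 kcal/mol in electronic energy between the separate, relaxed molecules of the two sides at B3LYP-D3(BJ)/def2-SVP in the gas phase.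

Now keep that functional and change only the basis set. This single point carries a barrier of 25.1 kcal/mol in electronic energy above the separated molecules at B3LYP-D3(BJ)/def2-TZVP//B3LYP-D3(BJ)/def2-SVP in the gas phase. Beside it stands a reaction energy of 11.2 kcal/mol in electronic energy between the separate, relaxed molecules of the two sides at B3LYP-D3(BJ)/def2-TZVP//B3LYP-D3(BJ)/def2-SVP in the gas phase. Going from B3LYP-D3(BJ)/def2-SVP to B3LYP-D3(BJ)/def2-TZVP//B3LYP-D3(BJ)/def2-SVP, in electronic energy in the gas phase, raises the barrier, counted from the separated molecules, by 5.1 kcal/mol.

Next comes a second functional, on the basis set of the geometry. The step then shows a barrier of 16.2 kcal/mol in electronic energy above the separated molecules at PBE0-D3(BJ)/def2-SVP//B3LYP-D3(BJ)/def2-SVP in the gas phase. For the two sides the same single points give a reaction energy of -2.2 kcal/mol in electronic energy between the separate, relaxed molecules of the two sides at PBE0-D3(BJ)/def2-SVP//B3LYP-D3(BJ)/def2-SVP in the gas phase. Going from B3LYP-D3(BJ)/def2-SVP to PBE0-D3(BJ)/def2-SVP//B3LYP-D3(BJ)/def2-SVP, in electronic energy in the gas phase, lowers the barrier, counted from the separated molecules, by 3.8 kcal/mol.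

A third functional appears with two basis sets, which lets me read the same saddle point twice. One of the pair gives a barrier of 21.6 kcal/mol in electronic energy above the separated molecules at M06-2X/6-311+G(d,p)//B3LYP-D3(BJ)/def2-SVP in the gas phase, with a reaction energy of 2.0 kcal/mol in electronic energy between the separate, relaxed molecules of the two sides at M06-2X/6-311+G(d,p)//B3LYP-D3(BJ)/def2-SVP in the gas phase. Going from B3LYP-D3(BJ)/def2-SVP to M06-2X/6-311+G(d,p)//B3LYP-D3(BJ)/def2-SVP, in electronic energy in the gas phase, raises the barrier, counted from the separated molecules, by 1.6 kcal/mol. The other gives a barrier of 23.1 kcal/mol in electronic energy above the separated molecules at M06-2X/def2-TZVP//B3LYP-D3(BJ)/def2-SVP in the gas phase, with a reaction energy of 3.6 kcal/mol in electronic energy between the separate, relaxed molecules of the two sides at M06-2X/def2-TZVP//B3LYP-D3(BJ)/def2-SVP in the gas phase. Going from B3LYP-D3(BJ)/def2-SVP to M06-2X/def2-TZVP//B3LYP-D3(BJ)/def2-SVP, in electronic energy in the gas phase, raises the barrier, counted from the separated molecules, by 3.1 kcal/mol.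

That leaves a fourth functional, taken with one basis set. Here the calculation arrives at a barrier of 25.3 kcal/mol in electronic energy above the separated molecules at ωB97X-D/def2-TZVP//B3LYP-D3(BJ)/def2-SVP in the gas phase. Its figure for the two sides is a reaction energy of 5.9 kcal/mol in electronic energy between the separate, relaxed molecules of the two sides at ωB97X-D/def2-TZVP//B3LYP-D3(BJ)/def2-SVP in the gas phase. Going from B3LYP-D3(BJ)/def2-SVP to ωB97X-D/def2-TZVP//B3LYP-D3(BJ)/def2-SVP, in electronic energy in the gas phase, raises the barrier, counted from the separated molecules, by 5.3 kcal/mol.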